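I start with the bond that forms and the bond that breaks, and I read both off this step: `[Pd+:2](<-[OH:1][B-:5](O)(O)[c:4]1ccc(F)cc1)(<-[P:6](C)(C(C)(C)C)C(C)(C)C)[c:3]1c(/C=C2\CCC/C(C2=O)=C\c2cc(c(c(c2)OC)OC)OC)cccc1>>[Pd:2](<-[OH:1][B:5](O)O)([c:4]1ccc(F)cc1)([c:3]1ccccc1/C=C1\CCC/C(C1=O)=C\c1cc(OC)c(c(OC)c1)OC)<-[P:6](C(C)(C)C)(C)C(C)(C)C`.

The bond Pd2-C4 is completed, and C4-B5 is lost. What happens here is the transmetalation of an aryl boronate to palladium. On palladium I count the aryl carbon C3, the phosphorus P6 and the hydroxyl oxygen O1. The phosphine is di-tert-butylmethylphosphine, bound through P6. On boron I count O1, two other hydroxyl groups and the fluoroaryl ring through C4. The drawing leaves it out, but C4 bridges B5 and Pd2 from the start. That gives me a four-membered ring of Pd2, O1, B5 and C4. The source of both energies and geometries is a neural network potential, OrbMol v2.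

The forecaster saw Pd2 as cationic and three-coordinate, with C4 already leaning toward the open site opposite P6, and judged that little reorganisation was needed. It read the step as a shift of the bonding pair of C4-B5 onto an electrophilic metal, with boron turning from tetrahedral to trigonal while O1 stayed on Pd2. It counted the para fluorine and the electron-rich phosphine as mild brakes, added a modest cost for ring strain and tert-butyl crowding, and settled on a low barrier. It called the step clearly downhill, as charge separation collapsed in the gas phase and a strong bond from metal to aryl replaced a polarised boronate bond. It then trimmed that gain, as placing C4 opposite P6 with the two aryls side by side carried a price and O1 held on more weakly afterwards. For the saddle point it pictured Pd2-C4 only a little longer than a full bond and C4-B5 moderately stretched, on the reasoning that the saddle point came fairly early.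

Now I turn to the calculation. The zero is the first minimum, with gas-phase electronic energy. From there the path crosses a saddle point 9.7 kcal/mol above the start. One initial conformer stands behind the barrier. I hold the forecast against that. On the barrier the forecaster gave 9.0 kcal/mol, which is 0.7 kcal/mol too low.

Then I go to the end of the step. The second minimum sits 3.4 kcal/mol below the first. That leaves 13.1 kcal/mol for the reverse step. For the end minus the start the guess came to -15.0 kcal/mol, 11.6 kcal/mol too low.

Now the two central bonds. What does the forming one do? Before the step Pd2-C4 is 2.34 Å, at the saddle point 2.15 Å, after the step 2.04 Å. The forecast of 2.20 Å for the forming bond at the transition state proved 0.05 Å too long. And the breaking one? Before the step C4-B5 is 1.65 Å, at the saddle point 1.97 Å. For the breaking bond at the transition state the guess was 1.85 Å, 0.12 Å too short.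

What happens at boron? The sum of the three oxygen-boron-oxygen angles at B5 goes from 329° before the step to 341° at the saddle point and to 360° after the step. B5-O1 runs from 1.55 Å before the step to 1.47 Å in the transition state and to 1.40 Å after the step. What about the other contacts on palladium? Pd2-C3 stays at 1.99 Å throughout. Before the step Pd2-O1 is 2.14 Å, at the transition state 2.18 Å. Then I check the shape around the metal. The angle C3-Pd2-C4 reads 90° at the saddle, against 104° before the step and 84° after the step. Around Pd2, C4 faces P6 and O1 faces C3 at the transition state.

I keep one caution for all of these figures. The potential approximates ωB97M-V in def2-TZVPD. I also mark the limit of this search. No further arrangement of the groups round palladium was computed.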